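Start with the two molecules as drawn, the azide `COC(=O)[N:7]=[N+:3]=[N-:8]` and the alkyne `Fc1cc(F)cc([C:6]#[CH:4])c1`. On the azide chain the ester group sits on N7, N3 stands in the middle, and N8 is the bare end. On the alkyne the ring with its two fluorine atoms sits on C6, and C4 carries a hydrogen. What can join to what?

The two ends of the azide can meet the two alkyne carbons in two ways. The substituted carbon at substituted nitrogen path is drawn `COC(=O)[N:7]=[N+:3]=[N-:8].Fc1cc(F)cc([C:6]#[CH:4])c1>>COC(=O)[n:7]1[n:3][n:8][cH:4][c:6]1-c1cc(F)cc(F)c1`: N7-C6 and N8-C4 form, and the carbon with the aryl group ends up beside the nitrogen with the ester group in `COC(=O)n1nncc1-c1cc(F)cc(F)c1`. The substituted carbon at terminal nitrogen path is drawn `COC(=O)[N:7]=[N+:3]=[N-:8].Fc1cc(F)cc([C:6]#[CH:4])c1>>COC(=O)[n:7]1[n:3][n:8][c:6](-c2cc(F)cc(F)c2)[cH:4]1`: N7-C4 and N8-C6 form, giving `COC(=O)[n:7]1[cH:4][c:6](-c2cc(F)cc(F)c2)[n:8][n:3]1`, where the aryl group stands on the carbon beside N8. Each product is a five-membered ring. In both drawn products the triple bond of the alkyne is gone.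

Which of the two should have the lower barrier? The forecaster reasoned that the main interaction would join the filled pi orbital of the alkyne to the empty pi orbital of the azide. It reasoned, mistakenly, that the ester group would place the largest lobe of that empty orbital on N7, whereas in an azide the end with the larger lobe is the terminal nitrogen, here N8. It reasoned that the aryl ring would push the largest lobe of the filled orbital out to C4. In the forecaster's picture, matching lobe to lobe would then pair N7 with C4 and N8 with C6. The forecaster argued that the other pairing would force the aryl ring against N7 and its ester group. The forecaster expected that the substituted carbon at terminal nitrogen path would have the lower barrier.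

Here the level is ωB97M-V/def2-TZVP//B3LYP-D3(BJ)/def2-SVP in the gas phase, energies are told in electronic energy and a barrier is measured from the separated molecules, save where something else is named. The blind forecast that the substituted carbon at terminal nitrogen path would have the lower barrier does not hold: the barrier in electronic energy above the separated molecules at ωB97M-V/def2-TZVP//B3LYP-D3(BJ)/def2-SVP in the gas phase on the substituted carbon at substituted nitrogen path, 20.8 kcal/mol, and that on the substituted carbon at terminal nitrogen path, 21.6 kcal/mol, are about the same.

What do the two transition states look like? By bond order is meant the Wiberg bond order in the IAO basis, by charge the IAO charge, at B3LYP-D3(BJ)/def2-SVP. The optimised structure of the first has N7-C6 at 2.29 Å and N8-C4 at 2.05 Å at the transition state of the substituted carbon at substituted nitrogen path. The other saddle point has N7-C4 at 2.15 Å and N8-C6 at 2.24 Å at the transition state of the substituted carbon at terminal nitrogen path. For that second pair of bonds, N7-C4 and N8-C6 are about equally far along at the transition state of the substituted carbon at terminal nitrogen path. As for the place of the saddle points along the way from the separate molecules to the ring, the transition state is early in both paths.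

How wide is the gap between the two barriers? The barrier in electronic energy above the separated molecules at ωB97M-V/def2-TZVP//B3LYP-D3(BJ)/def2-SVP in the gas phase of the substituted carbon at terminal nitrogen path and that of the substituted carbon at substituted nitrogen path lie 0.8 kcal/mol apart, which counts as about the same. On the question of a winner, the substituted carbon at substituted nitrogen path and the substituted carbon at terminal nitrogen path lie too close to name a winner.

How is charge spread over the reacting atoms? The nitrogen with the ester group comes up for inspection with this comparison: the charge on N7 at the transition state of the substituted carbon at substituted nitrogen path, -0.24 e, is more negative than that at the transition state of the substituted carbon at terminal nitrogen path, -0.21 e. At the bare end of the azide, the charge on N8 at the transition state of the substituted carbon at substituted nitrogen path, -0.11 e, and that at the transition state of the substituted carbon at terminal nitrogen path, -0.11 e, are about the same. Turning to the alkyne carbons, the first transition state has C6 with a charge of 0.02 e at the transition state of the substituted carbon at substituted nitrogen path and C4 with a charge of -0.20 e. The second has C4 with a charge of -0.15 e at the transition state of the substituted carbon at terminal nitrogen path and C6 with a charge of -0.05 e.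

A second pair of barriers stands beside the first, and here the barrier in electronic energy above the separated molecules at B3LYP-D3(BJ)/def2-SVP in the gas phase on the substituted carbon at terminal nitrogen path, 14.9 kcal/mol, is higher than that on the substituted carbon at substituted nitrogen path, 13.6 kcal/mol. What of the two ends of the paths? The reaction energy in electronic energy between the separate, relaxed molecules of the two sides at ωB97M-V/def2-TZVP//B3LYP-D3(BJ)/def2-SVP in the gas phase on the substituted carbon at substituted nitrogen path, -63.0 kcal/mol, is higher than that on the substituted carbon at terminal nitrogen path, -68.3 kcal/mol.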